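How high is the barrier of `Cl[C:2]1=[CH:7]CC[CH:5]=[CH:6]1.O=C(C(F)(F)F)[CH:9]=[CH2:1]>>O=C(C(F)(F)F)[C@@H:9]1[C@H:7]2CC[C@H:5]([CH:6]=[C:2]2Cl)[CH2:1]1`, and what does its transition state look like?

The forecaster thought at once that the ring would hold the diene in its reactive shape at no cost. It reasoned that the trifluoromethyl ketone would pull hard on the alkene and leave its empty orbital very low. The forecaster concluded that the barrier would stay well below that of an unactivated alkene. It also reasoned that the chlorine on C2 would raise the barrier somewhat. The forecaster argued that C7-C9 would lag behind C5-C1 because the ketone group sits on C9. The forecaster expected an early transition state because the alkene would be so poor in electrons and the diene already in shape. The forecaster pictured a saddle point with little of the product's geometry yet in place. Its forming bonds should be long, with C7-C9 clearly the longer of the two.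

Now let us go through the calculation patiently, one point at a time, beginning with what the drawing alone can tell us.

The step drawn here, read from left to right, is a Diels-Alder reaction.

Partner A is `Cl[C:2]1=[CH:7]CC[CH:5]=[CH:6]1`, which bears C2, C5, C6 and C7, and partner B is `[CH2:1]=[CH:9]C(=O)C(F)(F)F`, which bears C1 and C9. Look at the product as drawn. C7-C9 and C5-C1 are new bonds, and a new ring closes across the old one. C2-C6 rises to a double bond. C7-C2 drops to a single bond, C6-C5 drops to a single bond and C9-C1 drops to a single bond.

Take the orbitals of the two molecules next. Partner A carries the HOMO of partner A at -6.0 eV at B3LYP-D3(BJ)/def2-SVP and the LUMO of partner A at -1.1 eV at B3LYP-D3(BJ)/def2-SVP. Partner B carries the HOMO of partner B at -7.9 eV at B3LYP-D3(BJ)/def2-SVP and the LUMO of partner B at -2.7 eV at B3LYP-D3(BJ)/def2-SVP. The gap from the HOMO of partner B to the LUMO of partner A at B3LYP-D3(BJ)/def2-SVP, 6.8 eV, is larger than the gap from the HOMO of partner A to the LUMO of partner B at B3LYP-D3(BJ)/def2-SVP, 3.4 eV.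

Now for the energy. The level is ωB97M-V/def2-TZVP//B3LYP-D3(BJ)/def2-SVP in the gas phase, the energies are given in electronic energy and a barrier is counted from the separated molecules, unless something else is named. Between the two ends of the path the calculation gives a -39.5 kcal/mol reaction energy in electronic energy between the separate, relaxed molecules of the two sides at ωB97M-V/def2-TZVP//B3LYP-D3(BJ)/def2-SVP in the gas phase. For the climb to the saddle point, the computed value is a 13.6 kcal/mol barrier in electronic energy above the separated molecules at ωB97M-V/def2-TZVP//B3LYP-D3(BJ)/def2-SVP in the gas phase. The blind forecast of 14.0 kcal/mol for the barrier in electronic energy above the separated molecules at ωB97M-V/def2-TZVP//B3LYP-D3(BJ)/def2-SVP in the gas phase came out 0.4 kcal/mol too high, which counts as a hit.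

What happens on the way up? The path runs in one stage. How far apart do the reacting atoms stand at the top? The optimised structure has C7-C9 at 2.58 Å at the transition state. The forecast of 2.58 Å for C7-C9 came out exactly right, which counts as a hit. And at the other end of the diene? Here the geometry shows C5-C1 at 2.06 Å. The forecast of 2.10 Å for C5-C1 came out 0.04 Å too long, which counts as a hit. For comparison, the path ends with C7-C9 at 1.57 Å at the product end of the path and C5-C1 at 1.55 Å.

Lengths are one measure, and bond orders are another. The bond orders are of Wiberg's kind, in the IAO basis and the charges are IAO charges, at B3LYP-D3(BJ)/def2-SVP. Within partner A the saddle point has C2-C6 with a bond order of 1.32 at the transition state, C7-C2 with a bond order of 1.51 and C6-C5 with a bond order of 1.40. Within partner B it has C9-C1 with a bond order of 1.43. Charge has moved as well: partner A has given up 0.18 e of charge at the transition state, and partner B has taken up 0.18 e of charge at the transition state.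

That leaves the two new bonds themselves. The bond order of C5-C1 at the transition state, 0.46, is larger than that of C7-C9, 0.20. Along the path C5-C1 changes before C7-C9. In terms of progress, C7-C9 has made 21% of its change in bond order at the transition state, and C5-C1 has made 46% of its change in bond order. On average the two forming bonds stand at 34% of their change in bond order. The blind forecast that the transition state would be early holds: the saddle point is early.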